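Student: I keep meeting several numbers for one barrier, so which of them is the barrier of this step?

Tutor: Start from the bonds in `C[C@H](Br)[CH:3]=[O+:9][BH3-:6]>>C[C@H](Br)[CH2:3][O:9][BH2:6]`: H6-C3 forms and B6-H6 breaks. On the left, O9 carries a formal plus charge, B6 carries a formal minus charge, and C3 is doubly bonded to O9. On the right both formal charges are gone, C3-O9 drops to a single bond, and C3 carries the former H6. The carbon bearing bromine and the methyl group stands next to C3 and takes no part in the bond changes as drawn. As drawn, from left to right, this step is a hydride shift from boron to carbon in the Lewis adduct of a borane and a carbonyl compound.

One saddle point lies between the two ends of this path, and your question is how many numbers it carries. How high is it? What becomes of that height when electronic energy gives way to other kinds of energy? What do other levels of theory make of the same structures? And what does a continuum solvent model do?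

We need a convention to begin with. Barriers are counted from the reactant at its lowest located minimum; unless something else is named they are given in electronic energy, in the gas phase, at ωB97M-V/def2-TZVP//B3LYP-D3(BJ)/def2-SVP. On that convention the step faces a 12.6 kcal/mol barrier in electronic energy above the reactant at its lowest located minimum at ωB97M-V/def2-TZVP//B3LYP-D3(BJ)/def2-SVP in the gas phase.

Now leave the structures alone and change the kind of energy. The first correction is the zero-point energy, and with it the step faces an 11.6 kcal/mol barrier in electronic energy with zero-point energy above the reactant at its lowest located minimum at ωB97M-V/def2-TZVP//B3LYP-D3(BJ)/def2-SVP in the gas phase. Enthalpy is the next kind, and here the step shows an 11.4 kcal/mol barrier in enthalpy above the reactant at its lowest located minimum at ωB97M-V/def2-TZVP//B3LYP-D3(BJ)/def2-SVP in the gas phase. Counted as a shift, going from electronic energy to enthalpy at B3LYP-D3(BJ)/def2-SVP in the gas phase lowers the barrier, counted from the reactant at its lowest located minimum, by 1.2 kcal/mol. Free energy comes next, and the step has an 11.7 kcal/mol barrier in free energy (harmonic, 1 atm) above the reactant at its lowest located minimum at ωB97M-V/def2-TZVP//B3LYP-D3(BJ)/def2-SVP in the gas phase. A different treatment of the low modes gives an 11.8 kcal/mol barrier in free energy (low modes after Grimme, 1 atm) above the reactant at its lowest located minimum at ωB97M-V/def2-TZVP//B3LYP-D3(BJ)/def2-SVP in the gas phase.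

For a dissolved species, the standard state is the fixed reference concentration at which its free energy is quoted. Changing the standard state gives an 11.7 kcal/mol barrier in free energy (harmonic, 1 M) above the reactant at its lowest located minimum at ωB97M-V/def2-TZVP//B3LYP-D3(BJ)/def2-SVP in the gas phase. With both changes in place the step has an 11.8 kcal/mol barrier in free energy (low modes after Grimme, 1 M) above the reactant at its lowest located minimum at ωB97M-V/def2-TZVP//B3LYP-D3(BJ)/def2-SVP in the gas phase. Counted as a shift, going from electronic energy to free energy (low modes after Grimme, 1 M) at B3LYP-D3(BJ)/def2-SVP in the gas phase moves the barrier, counted from the reactant at its lowest located minimum, by 0.8 kcal/mol, which counts as about the same.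

Next comes the level of theory. With the saddle point and the minima on both sides kept as optimised at B3LYP-D3(BJ)/def2-SVP, the barrier in electronic energy above the reactant at its lowest located minimum in the gas phase comes to 14.6 kcal/mol at B3LYP-D3(BJ)/def2-SVP, 13.5 kcal/mol at B3LYP-D3(BJ)/def2-TZVP, 13.3 kcal/mol at M06-2X/6-31G(d) and 12.6 kcal/mol at ωB97M-V/def2-TZVP. Two of these entries can also be read as shifts. Set against B3LYP-D3(BJ)/def2-SVP, B3LYP-D3(BJ)/def2-TZVP//B3LYP-D3(BJ)/def2-SVP lowers the barrier, counted from the reactant at its lowest located minimum, by 1.1 kcal/mol, both in electronic energy in the gas phase. Set against B3LYP-D3(BJ)/def2-SVP, M06-2X/6-31G(d)//B3LYP-D3(BJ)/def2-SVP lowers the barrier, counted from the reactant at its lowest located minimum, by 1.3 kcal/mol, both in electronic energy in the gas phase.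

The last question is the medium, and two solvents with two continuum models each make four entries. For acetonitrile, going from the gas phase to a conductor-like polarizable continuum model of acetonitrile at B3LYP-D3(BJ)/def2-SVP, in electronic energy, raises the barrier, counted from the reactant at its lowest located minimum, by 3.7 kcal/mol, and going from the gas phase to the SMD (solvation model based on density) continuum model of acetonitrile at B3LYP-D3(BJ)/def2-SVP, in electronic energy, raises the barrier, counted from the reactant at its lowest located minimum, by 4.0 kcal/mol. For toluene, going from the gas phase to a conductor-like polarizable continuum model of toluene at B3LYP-D3(BJ)/def2-SVP, in electronic energy, raises the barrier, counted from the reactant at its lowest located minimum, by 2.0 kcal/mol, and going from the gas phase to the SMD (solvation model based on density) continuum model of toluene at B3LYP-D3(BJ)/def2-SVP, in electronic energy, raises the barrier, counted from the reactant at its lowest located minimum, by 1.6 kcal/mol.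

Where does the path lead? It ends at `[BH2:6][O:9][CH2:3][C@H](C)Br`, in which C3 carries the former H6. The step closes with a reaction energy of -39.3 kcal/mol in electronic energy between the minima at the two ends of the path at B3LYP-D3(BJ)/def2-SVP in the gas phase. The calculation also reports a reaction energy of -40.5 kcal/mol in electronic energy between the minima at the two ends of the path at ωB97M-V/def2-TZVP//B3LYP-D3(BJ)/def2-SVP in the gas phase.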